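`c1cc(C2CCCC2)[c:5]([N:1]=[N+:9]=[N-:2])[n:4]c1`

A pyridine ring carries an azide group on C5, directly beside the ring nitrogen N4, and a cyclopentyl group on the ring carbon on the other side of C5: `c1cc(C2CCCC2)[c:5]([N:1]=[N+:9]=[N-:2])[n:4]c1>>c1cc(C2CCCC2)[c:5]2[n:1][n:9][n:2][n:4]2c1`. As drawn, from left to right, this step is an azide-tetrazole ring closure. Reactant and product are isomers, with one molecule on each side. In the reactant the azide chain runs from C5 through N1 and N9 to the terminal N2, and the drawing puts a positive formal charge on N9 and a negative one on N2. N4 bears no substituent in the reactant. The one new bond on the product side is N4-N2, which joins the end of the chain to the ring nitrogen. The step forms this bond and breaks none. N2, bonded to N9 alone in the reactant, has two nitrogen partners in the product, N9 and N4. The product, `c1cc(C2CCCC2)[c:5]2[n:1][n:9][n:2][n:4]2c1`, is a bicycle: a new ring of five atoms, C5, N1, N9, N2 and N4, four of them nitrogen, is fused to the six-membered ring through C5 and N4. Its drawing carries no formal charges. C5-N1, a single bond in the azide as drawn, gains double-bond character in the fused product. The class is one in which one molecule becomes another; both reaction energies are differences between the reactant and the product, each at its lowest located minimum, product side less reactant side; everything here is at B3LYP-D3(BJ)/def2-SVP in the gas phase, the geometries and harmonic frequencies too; free energies are for ideal gases at 298.15 K, each species at 1 atm. This step's reaction energy is -1.6 kcal/mol in electronic energy and 0.3 kcal/mol in free energy: a correction of +1.9 kcal/mol. The number of molecules stays the same, so translation and nearly all rotation carry over: the entropy term alone comes to +1.5 kcal/mol; zero-point energy and thermal enthalpy make up the other +0.4 kcal/mol of the correction. Across all classes, over 14,077 computed steps in which one molecule becomes another (none larger than 26 non-hydrogen atoms), the corrections have their median at 0.0 kcal/mol; -1.7 kcal/mol to +2.8 kcal/mol holds four in five; without a class to go by, the estimate is the electronic reaction energy itself, give or take 2.8 kcal/mol. The 401 steps counted for this class have their median correction at +2.2 kcal/mol, and four in five of the corrections lie between +1.9 kcal/mol and +2.7 kcal/mol; this step's own correction lies at the lower end of that range. With the class known, add 2.2 kcal/mol to a further step's electronic reaction energy to get the one in free energy, with a margin of 0.5 kcal/mol, as far as that range reaches from the median; it is the correction's spread that the margin measures: how accurate the reaction energy is at this level is another matter. Here the rule by the count of molecules leaves -1.6 kcal/mol as it stands, and the calculation gives 0.3 kcal/mol: a gap of 1.9 kcal/mol, inside that rule's margin of 2.8 kcal/mol. The class's rule, worked likewise: -1.6 kcal/mol plus 2.2 kcal/mol gives 0.6 kcal/mol, 0.3 kcal/mol from the computed 0.3 kcal/mol, inside the class's margin of 0.5 kcal/mol; of the two the class's rule lands nearer. This step's electronic reaction energy is better taken from ωB97M-V/def2-TZVP, which on the same geometries gives -7.3 kcal/mol. In free energy that makes -5.4 kcal/mol, which is downhill, not uphill.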